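A: What does "the barrier" of this reaction mean, when one saddle point can be quoted as several numbers?

B: Start with the structures as drawn: `Clc1ccc([CH:7]=[N+:1]=[N-:6])cc1.C/[CH:3]=[CH:8]\C=O>>C[C@@H:3]1[C@H:7](c2ccc(Cl)cc2)[N:1]=[N:6][C@@H:8]1C=O`. C7 carries a hydrogen and a chlorophenyl ring, and it is bonded to N1, which is bonded to the terminal N6. In the other partner, C3 carries a methyl group and C8 carries the aldehyde group, and these two groups stand cis across C3-C8. C7-C3 and N6-C8 form, and a five-membered ring closes. The step drawn here, read from left to right, is a 1,3-dipolar cycloaddition of a diazo compound to an alkene.

The forecaster reasoned that C7 would be the nucleophilic end of the dipole and N6 the electrophilic end. The aldehyde should make C3 the electrophilic site and C8 the nucleophilic one, and that polarity should pair C7 with C3 and N6 with C8. The forecaster reasoned that conjugation with the chlorophenyl ring would raise the barrier a little, while the aldehyde should keep the frontier gap small. The methyl group on C3 should nudge the barrier upward too. The forecaster argued that turning two pi bonds into two sigma bonds would make the step downhill. Lost conjugation at C7 and the cis methyl and aldehyde in the product should trim that somewhat.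

Now the climb itself. Unless the sentence names something else, read every energy as electronic energy at ωB97M-V/def2-TZVP on geometries from B3LYP-D3(BJ)/def2-SVP in the gas phase and every barrier as measured from the separated molecules. The calculation finds a barrier of 10.7 kcal/mol at ωB97M-V/def2-TZVP//B3LYP-D3(BJ)/def2-SVP in the gas phase, in electronic energy, above the separated molecules. The blind forecast of 11.0 kcal/mol for the barrier in electronic energy above the separated molecules at ωB97M-V/def2-TZVP//B3LYP-D3(BJ)/def2-SVP in the gas phase turned out 0.3 kcal/mol too high, which counts as a hit.

That is one kind of energy, and others stand beside it. Zero-point energy is the vibrational energy that every molecule keeps even at absolute zero. Including that term gives a barrier of 12.4 kcal/mol at ωB97M-V/def2-TZVP//B3LYP-D3(BJ)/def2-SVP in the gas phase, in electronic energy with zero-point energy, above the separated molecules. Enthalpy comes next, with a barrier of 11.7 kcal/mol at ωB97M-V/def2-TZVP//B3LYP-D3(BJ)/def2-SVP in the gas phase, in enthalpy, above the separated molecules. Free energy brings a barrier of 26.0 kcal/mol at ωB97M-V/def2-TZVP//B3LYP-D3(BJ)/def2-SVP in the gas phase, in free energy (harmonic, 1 atm), above the separated molecules. A different treatment of the low modes brings a barrier of 26.7 kcal/mol at ωB97M-V/def2-TZVP//B3LYP-D3(BJ)/def2-SVP in the gas phase, in free energy (low modes after Grimme, 1 atm), above the separated molecules. Switching the standard state, the harmonic treatment gives a barrier of 24.1 kcal/mol at ωB97M-V/def2-TZVP//B3LYP-D3(BJ)/def2-SVP in the gas phase, in free energy (harmonic, 1 M), above the separated molecules. The treatment after Grimme comes to a barrier of 24.8 kcal/mol at ωB97M-V/def2-TZVP//B3LYP-D3(BJ)/def2-SVP in the gas phase, in free energy (low modes after Grimme, 1 M), above the separated molecules.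

Now keep the geometries and vary the method. Level after level on the same structures (the saddle point and the minima on both sides, from B3LYP-D3(BJ)/def2-SVP), the barrier in electronic energy above the separated molecules in the gas phase reads 7.1 kcal/mol at B3LYP-D3(BJ)/def2-SVP, 5.4 kcal/mol at B3LYP-D3(BJ)/6-31G(d), 8.5 kcal/mol at PBE0-D3(BJ)/def2-TZVP and 10.7 kcal/mol at ωB97M-V/def2-TZVP. With B3LYP-D3(BJ)/def2-SVP as the reference, B3LYP-D3(BJ)/6-31G(d)//B3LYP-D3(BJ)/def2-SVP gives a barrier, counted from the separated molecules, that is 1.7 kcal/mol lower, in electronic energy in the gas phase. With B3LYP-D3(BJ)/def2-SVP as the reference, PBE0-D3(BJ)/def2-TZVP//B3LYP-D3(BJ)/def2-SVP gives a barrier, counted from the separated molecules, that is 1.4 kcal/mol higher, in electronic energy in the gas phase.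

Continuum solvents come last. At B3LYP-D3(BJ)/def2-SVP, in electronic energy, a conductor-like polarizable continuum model of acetonitrile in place of the gas phase moves the barrier, counted from the separated molecules, by 0.8 kcal/mol: the two values count as about the same; at B3LYP-D3(BJ)/def2-SVP, in electronic energy, the SMD (solvation model based on density) continuum model of acetonitrile in place of the gas phase moves the barrier, counted from the separated molecules, by 1.0 kcal/mol: the two values count as about the same. The other solvent is next. At B3LYP-D3(BJ)/def2-SVP, in electronic energy, a conductor-like polarizable continuum model of toluene in place of the gas phase moves the barrier, counted from the separated molecules, by 0.5 kcal/mol: the two values count as about the same; at B3LYP-D3(BJ)/def2-SVP, in electronic energy, the SMD (solvation model based on density) continuum model of toluene in place of the gas phase raises the barrier, counted from the separated molecules, by 1.3 kcal/mol.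

Where does the step lead? The step ends with a reaction energy of -24.4 kcal/mol at ωB97M-V/def2-TZVP//B3LYP-D3(BJ)/def2-SVP in the gas phase, in electronic energy, between the minima at the two ends of the path. A second method gives a reaction energy of -14.6 kcal/mol at B3LYP-D3(BJ)/def2-SVP in the gas phase, in electronic energy, between the minima at the two ends of the path. The path also shows a reaction energy of -32.7 kcal/mol at ωB97M-V/def2-TZVP//B3LYP-D3(BJ)/def2-SVP in the gas phase, in electronic energy, between the separate, relaxed molecules of the two sides. The blind forecast of -34.0 kcal/mol for the reaction energy in electronic energy between the separate, relaxed molecules of the two sides at ωB97M-V/def2-TZVP//B3LYP-D3(BJ)/def2-SVP in the gas phase turned out 1.3 kcal/mol too low, which counts as a hit.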